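`C[c:9]1[n:7][n:1][n:5](-c2ccc(-c3cccnc3)cc2)[n:8]1`

A methyl group sits on C9, and N5 carries a phenyl ring that bears a pyridine ring at its para position. C9 and N5 are both members of a five-membered ring. N7 and N1 stand side by side on one path between them, and N8 stands alone on the other path; these three nitrogens carry no group.

What happens to this ring? The step as drawn is `C[c:9]1[n:7][n:1][n:5](-c2ccc(-c3cccnc3)cc2)[n:8]1>>C[C:9]#[N+:8][N-:5]c1ccc(-c2cccnc2)cc1.[N:7]#[N:1]`. As drawn, from left to right, this step is a loss of dinitrogen from a 2,5-disubstituted tetrazole to a nitrile imine.

Which bonds go? Two bonds of the ring break, C9-N7 and N5-N1. N7 and N1 leave as dinitrogen, joined by a triple bond. The chain left behind runs from C9 through N8 to N5, with a triple bond between C9 and N8, a positive formal charge on N8 and a negative one on N5.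

Where do the structures of this step come from? The saddle point and the minima on both sides were optimised at B3LYP-D3(BJ)/def2-SVP in the gas phase. M06-2X/6-31G(d), ωB97M-V/def2-TZVP and ωB97X-D/def2-TZVP enter as single points on those geometries.

What does each of these three levels do to the barrier, and by how much? Unless something else is named, an energy here is an electronic energy at B3LYP-D3(BJ)/def2-SVP in the gas phase, and a barrier is counted from the reactant at its lowest located minimum. Taking the levels one at a time, in electronic energy in the gas phase, the change from B3LYP-D3(BJ)/def2-SVP to M06-2X/6-31G(d)//B3LYP-D3(BJ)/def2-SVP raises the barrier, counted from the reactant at its lowest located minimum, by 8.7 kcal/mol. The two remaining levels share a basis set. For the first of them, in electronic energy in the gas phase, the change from B3LYP-D3(BJ)/def2-SVP to ωB97M-V/def2-TZVP//B3LYP-D3(BJ)/def2-SVP raises the barrier, counted from the reactant at its lowest located minimum, by 7.8 kcal/mol. For the second, in electronic energy in the gas phase, the change from B3LYP-D3(BJ)/def2-SVP to ωB97X-D/def2-TZVP//B3LYP-D3(BJ)/def2-SVP raises the barrier, counted from the reactant at its lowest located minimum, by 7.9 kcal/mol.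

How high, then, is the barrier itself at each level? On these structures, the barrier in electronic energy above the reactant at its lowest located minimum in the gas phase, always with the saddle point and the minima on both sides as optimised at B3LYP-D3(BJ)/def2-SVP, comes to 38.6 kcal/mol at B3LYP-D3(BJ)/def2-SVP, 47.3 kcal/mol at M06-2X/6-31G(d), 46.5 kcal/mol at ωB97M-V/def2-TZVP and 46.6 kcal/mol at ωB97X-D/def2-TZVP.

One question remains: where do the products lie against the reactant? For the step as drawn, the calculation arrives at a reaction energy in electronic energy between the separate, relaxed molecules of the two sides at B3LYP-D3(BJ)/def2-SVP in the gas phase that comes to 21.1 kcal/mol. The first of the single-point levels brings a reaction energy in electronic energy between the separate, relaxed molecules of the two sides at M06-2X/6-31G(d)//B3LYP-D3(BJ)/def2-SVP in the gas phase that comes to 24.9 kcal/mol. The pair that shares a basis set brings a reaction energy in electronic energy between the separate, relaxed molecules of the two sides at ωB97M-V/def2-TZVP//B3LYP-D3(BJ)/def2-SVP in the gas phase that comes to 22.2 kcal/mol and a reaction energy in electronic energy between the separate, relaxed molecules of the two sides at ωB97X-D/def2-TZVP//B3LYP-D3(BJ)/def2-SVP in the gas phase that comes to 21.8 kcal/mol.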